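Which bonds must be made and broken in the step `C[C:8]#[N+:4][CH2-:9].CC(=O)[C:7](C)=[CH2:1]>>CC(=O)[C@:7]1(C)[CH2:9][N:4]=[C:8](C)[CH2:1]1`, and between which labelled atoms?

As drawn, from left to right, this step is a 1,3-dipolar cycloaddition of a nitrile ylide to an alkene.

Two bonds have to be made: C8-C1 and C9-C7. No bond breaks as drawn; C1-C7 drops to a single bond, and the triple bond between C8 and N4 on the left appears as a double bond on the right. The left side has two molecules. The nitrile ylide has its positive formal charge on N4 and its negative formal charge on C9, a methylene carbon, while C8, at the other end of the ylide, carries a methyl group. The alkene has a bare methylene end at C1, and its other alkene carbon, C7, carries a methyl group and an acetyl group. The new bonds pair the ends in one way: the methyl-bearing end of the ylide goes to the methylene end of the alkene, and the methylene end of the ylide goes to the substituted carbon. The right side has one molecule, a five-membered ring with one nitrogen and no formal charges. Its imine carbon is C8, and C7 is a quaternary stereocentre, drawn with one configuration.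

The class is one in which two molecules become one; each reaction energy is the difference between the separate, relaxed molecules of the two sides: what the product side has, less what the reactant side has; everything here is at B3LYP-D3(BJ)/def2-SVP in the gas phase, the geometries and harmonic frequencies too; each species counts as an ideal gas at 1 atm, 298.15 K. The correction of this step is +19.3 kcal/mol: its reaction energy is -68.7 kcal/mol in electronic energy and -49.4 kcal/mol in free energy. The entropy term alone comes to +15.2 kcal/mol: the product is one molecule where two moved and turned freely, and that motion is now vibration; zero-point energy and thermal enthalpy make up the other +4.1 kcal/mol of the correction. Taking every class together, over 22,021 computed steps in which two molecules become one, none larger than 28 non-hydrogen atoms, the corrections centre on a median of +18.1 kcal/mol, with four in five between +16.1 kcal/mol and +19.7 kcal/mol; where no class is known, add 18.1 kcal/mol to the electronic reaction energy and keep a margin of 2.0 kcal/mol. The margin is too narrow for some kinds of joining, though, whose correction is only about 15 kcal/mol. Counting this class alone, 262 steps give a median correction of +19.4 kcal/mol, four in five between +18.3 kcal/mol and +20.3 kcal/mol; this step's own correction lies inside that range. Knowing the class sharpens the estimate: add 19.4 kcal/mol to the electronic reaction energy of a further step to reach the one in free energy, margin 1.1 kcal/mol, that range's farthest reach from its median; the two margins come from how far the corrections scatter; the error of the level itself is in neither. Here the rule by the count of molecules yields -50.6 kcal/mol and the calculation -49.4 kcal/mol: a gap of 1.2 kcal/mol, inside that rule's margin of 2.0 kcal/mol. The class's rule, worked likewise: -68.7 kcal/mol plus 19.4 kcal/mol gives -49.3 kcal/mol, 0.1 kcal/mol from the computed -49.4 kcal/mol, inside the class's margin of 1.1 kcal/mol; on this step the class's rule is the closer of the two. This step's electronic reaction energy is better taken from ωB97M-V/def2-TZVP, which on the same geometries gives -76.1 kcal/mol.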